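For `C[c:2]1[cH:5][cH:9]c(=O)o[cH:4]1.COB(OC)[C:1]#[CH:3]>>COB(OC)[C:1]1=[CH:3][C@H:4]2OC(=O)[C@@H:9]1[CH:5]=[C:2]2C`, the bonds to make are C9-C1 and C4-C3, and no bond breaks outright. Everything else is a shuffling of bond orders, so I read the two partners carefully.

One partner is a six-membered ring. C4, C2, C5 and C9 are four ring carbons in a row, then comes the carbonyl carbon, then the ring oxygen, which is bonded to C4. The methyl group stands on C2. The other partner is a terminal alkyne: C1 carries the boron with its two methoxy groups, and C3 carries the hydrogen.

The ends of the four-carbon stretch are C4 and C9, and those are the two carbons that take up the alkyne. C1, the boron-bearing end, goes to C9, the carbon next to the carbonyl group. C3 goes to C4, the carbon next to the ring oxygen. The alkyne has two different ends, so the opposite pairing gives a different product, and that is a different step from this one.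

Reading the starting ring as alternating double bonds, C2-C4 and C9-C5 each drop to a single bond, while C5-C2 rises to a double bond. The triple bond C1-C3 ends as a double bond.

The product is a bridged bicycle. C4 and C9 are the bridgeheads, both stereocentres as drawn, and three two-atom bridges join them: the ring oxygen with the carbonyl carbon, C3 with C1, and C2 with C5. The six carbons C1, C3, C4, C2, C5 and C9 make a new six-membered ring. The lactone stays intact, the boron stays on C1, and the methyl group stays on C2.

How high is this step?

Each number in a solvent rests on single points at the gas-phase geometries, in electronic energy at B3LYP-D3(BJ)/def2-SVP, and is set against the gas phase; the barrier is counted from the complex of the two partners; up to 0.5 kcal/mol counts as about the same. The calculation gives the step a barrier of 23.4 kcal/mol in the gas phase. In acetonitrile the conductor-like model leaves the barrier unchanged to the tenth of a kcal/mol and SMD lowers it by 0.7 kcal/mol: the first counts as about the same as in the gas phase. In toluene the conductor-like model leaves the barrier unchanged to the tenth of a kcal/mol and SMD lowers it by 0.9 kcal/mol: the first counts as about the same as in the gas phase. In the conductor-like model the barrier comes out about the same in acetonitrile and in toluene: 0.0 kcal/mol apart. The charges are IAO charges. The labelled atoms are, as drawn, C1 and C3 of the alkyne and C2, C4, C5 and C9 of the ring, and at them C9-C1 and C4-C3 form, C5-C2 rises to a double bond, C9-C5 and C2-C4 drop to single bonds, and C1-C3 goes from a triple to a double bond. Signs aside, the labelled atoms bear about as much charge at the transition state as at the reactant end of the path. Of every 100 steps computed alike whose labelled atoms bear about as much charge, signs aside, at the transition state, acetonitrile in the conductor-like model lowers the barrier in 46, leaves it about the same in 36 and raises it in 18: this step is one of the 36 with about the same barrier; in SMD acetonitrile lowers this step's barrier.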